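Take the molecule at the reactant end of the path, an open chain carrying the azide group, and read it from the drawing: `C/[N:9]=[C:4](\c1ccc(-c2ccoc2)cc1)[N:6]=[N+:1]=[N-:8]>>C[n:9]1[c:4](-c2ccc(-c3ccoc3)cc2)[n:6][n:1][n:8]1`. The step drawn here, read from left to right, is an azide-tetrazole ring closure.

On the left, C4 stands at the centre of the reacting part. It carries the benzene ring, which bears a furan ring in the para position; it is double-bonded to N9, which holds the methyl group; and it is single-bonded to N6, the nitrogen through which the azide group is attached. The azide group runs on from N6 through N1 to N8, and the drawing places a formal positive charge on N1 and a formal negative charge on N8. That gives a chain of five atoms, N9, C4, N6, N1 and N8, with N9 and N8 at its two ends. On the right the drawing has no formal charges. The product holds a five-membered ring of four nitrogens and one carbon, with the methyl group on one ring nitrogen and the benzene ring on the carbon. One bond forms, N9-N8, and none breaks as drawn. The connections C4-N6, N9-C4 and N1-N8 stand in both drawings. The benzene ring and the furan ring hold no reacting atom.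

Several questions stay open. How high is the barrier to joining N9 to N8? Where on the stretch of bond change does the transition state lie? In how many stages do the bonds change? And at what point of that stretch does N9-N8 reach the midpoint of its change?

Barriers are counted from the minimum at the reactant end of the path; unless something else is named they are given in electronic energy, in the gas phase, at B3LYP-D3(BJ)/def2-SVP. For the bonds, by bond order is meant the Wiberg bond order in the IAO basis, by charge the IAO charge.

The atoms to watch are the two chain ends, N9 and N8, and the distance between them is the measure to read along the path. At 1% of the stretch of the path in which the bonds change the electronic energy at B3LYP-D3(BJ)/def2-SVP in the gas phase is 9.8 kcal/mol above the minimum at the reactant end of the path, with N9-N8 at 2.53 Å (bond order 0.11).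

The next place to look is the saddle point between the open chain and the ring. The transition state lies at 32% of the stretch of the path in which the bonds change. Judged by how far the bond changes have come, the transition state is early. How high does it stand? In the calculation the step has a barrier of 13.0 kcal/mol in electronic energy above the minimum at the reactant end of the path at B3LYP-D3(BJ)/def2-SVP in the gas phase, set beside a barrier of 13.8 kcal/mol in electronic energy above the minimum at the reactant end of the path at ωB97M-V/def2-TZVP//B3LYP-D3(BJ)/def2-SVP in the gas phase.

Do the bond changes fall into separate stages along the way? Along the path the bonds change in one stage.

Turn now to the new bond itself, and to the place on the stretch where its change passes the midpoint. N9-N8 reaches half of its change at 58% of the stretch of the path in which the bonds change.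

The last point to look at lies near the close of the stretch, where the same pair of chain ends is read once more. At 95% of the stretch of the path in which the bonds change the electronic energy at B3LYP-D3(BJ)/def2-SVP in the gas phase is 11.3 kcal/mol below the minimum at the reactant end of the path, with N9-N8 at 1.46 Å (bond order 1.10). The point at 95% of that stretch is not the path's end: its energy stands 6.9 kcal/mol above the minimum at the product end of the path. The calculation gives a reaction energy of -18.2 kcal/mol in electronic energy between the minima at the two ends of the path at B3LYP-D3(BJ)/def2-SVP in the gas phase.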